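In `CN(C)[c:5]1nc[cH:1][n:8][n:9]1.COC(=O)C[C:4]#[CH:3]>>COC(=O)C[c:4]1[c:5](N(C)C)nc[cH:1][cH:3]1.[N:8]#[N:9]` the bonds to be made are C5-C4 and C1-C3, and the bonds to be broken are C5-N9 and N8-C1. As drawn, from left to right, this step is a Diels-Alder reaction of a triazine or pyridazine with an alkyne in which dinitrogen leaves in the same kinetic step. From the saddle point the path followed at this level leads down to the aromatic ring and dinitrogen and passes the bicyclic adduct's geometry without stopping at a minimum.

The triazine `CN(C)[c:5]1nc[cH:1][n:8][n:9]1` has a six-membered ring of three nitrogen atoms and three carbon atoms, and N8 and N9 are neighbours in it. C5 is bonded to N9 and to the third ring nitrogen, which carries no label, and it bears a dimethylamino group. C1 is bonded to N8 and to an unlabelled ring carbon, and it bears a hydrogen. C5 and C1 stand opposite each other across the ring. The alkyne `COC(=O)C[C:4]#[CH:3]` is a methyl ester with a methylene group between its carbonyl carbon and the triple bond. C4 is the inner alkyne carbon and bears that methylene group, while C3 is the terminal alkyne carbon and bears a hydrogen. C4-C3 is drawn as a triple bond in the alkyne and as a ring bond in the product. N8 and N9 leave as `[N:8]#[N:9]`, in which N9-N8 is a triple bond. The product `COC(=O)C[c:4]1[cH:3][cH:1]cn[c:5]1N(C)C` has a new pyridine ring, made up of C5, C4, C3, C1, the unlabelled ring carbon and the unlabelled nitrogen. In that ring C5 bears the dimethylamino group, C4 the methylene group of the ester side chain, and C3 and C1 one hydrogen each.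

On geometries from B3LYP-D3(BJ)/def2-SVP throughout: electronic energies in the gas phase, with barriers from the separated molecules. From M06-2X/def2-TZVP to ωB97M-V/def2-TZVP this step's barrier goes from 24.6 kcal/mol to 24.2 kcal/mol: by -0.4 kcal/mol. In its class the 296 steps computed alike have a median move of -0.5 kcal/mol; the middle eight tenths reach from -1.0 kcal/mol to -0.1 kcal/mol: this step lies inside that span. The class's median move, -0.5 kcal/mol, is slight, and the allowance is what counts; take the barrier at M06-2X/def2-TZVP of a next step computed alike and add the median of its class; the barrier at ωB97M-V/def2-TZVP should lie within 0.5 kcal/mol of that: in the class itself that held for eight of ten or more of the steps. If nothing is added, this step's barrier at M06-2X/def2-TZVP is 0.4 kcal/mol off the one at ωB97M-V/def2-TZVP; the sum with the median, 24.1 kcal/mol, is 0.1 kcal/mol off, within the allowance. This step does not belong to the 296 steps counted.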